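A: Start from the reactant as drawn, `CC[C:8]1(N)[N:1]=[C:7](C)[CH2:5]1`. It is a ring of four atoms: C8, N1, C7 and C5. C8 carries an ethyl group and an amino group. C7 carries a methyl group and is double-bonded to N1. C5 is a methylene, joined to both C7 and C8.

B: And the products?

A: `CC[C:8](N)=[CH2:5]` and `C[C:7]#[N:1]`. C8 keeps its ethyl and amino groups and goes off with C5. C7 keeps its methyl group and goes off with N1.

B: So the ring is divided across two opposite edges. Name the bonds.

A: C5-C7 breaks and C8-N1 breaks. Of the other two edges, C8-C5 rises to a double bond, and C7-N1, drawn double in the reactant, is drawn triple in the nitrile.

B: What does the saddle point look like?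

A: At the saddle point the reacting atoms form a ring of four atoms. That structure, and the minima on either side of it, were optimised at B3LYP-D3(BJ)/def2-SVP in the gas phase. Every other level enters as a single point on those geometries.

B: Then my questions are these. How high is the barrier for opening the ring this way? And how much of that number belongs to the level at which it is quoted?

A: The convention must be fixed before any energy is named: barriers are counted from the minimum at the reactant end of the path; unless something else is named they are given in electronic energy, in the gas phase, at B3LYP-D3(BJ)/def2-SVP.

B: Good. Give me the shifts before the barriers, one level after another.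

A: Take the two levels with the triple-zeta basis set. In the calculation, going from B3LYP-D3(BJ)/def2-SVP to M06-2X/def2-TZVP//B3LYP-D3(BJ)/def2-SVP, in electronic energy in the gas phase, raises the barrier, counted from the minimum at the reactant end of the path, by 1.1 kcal/mol.

B: And the other one?

A: There, going from B3LYP-D3(BJ)/def2-SVP to ωB97M-V/def2-TZVP//B3LYP-D3(BJ)/def2-SVP, in electronic energy in the gas phase, raises the barrier, counted from the minimum at the reactant end of the path, by 1.9 kcal/mol.

B: Now the barriers themselves, and include the level that has the geometry's own basis set.

A: For this ring opening, the barrier in electronic energy above the minimum at the reactant end of the path in the gas phase, always with the saddle point and the minima on both sides as optimised at B3LYP-D3(BJ)/def2-SVP, comes to 49.8 kcal/mol at B3LYP-D3(BJ)/def2-SVP, 50.8 kcal/mol at B3LYP/def2-SVP, 50.8 kcal/mol at M06-2X/def2-TZVP and 51.7 kcal/mol at ωB97M-V/def2-TZVP.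

B: What about the two ends of the path? Where do the alkene and the nitrile lie relative to the ring?

A: Begin with the geometry's own level, for which the computed result is a -4.7 kcal/mol reaction energy in electronic energy between the minima at the two ends of the path at B3LYP-D3(BJ)/def2-SVP in the gas phase. The single points on the same minima yield a -5.7 kcal/mol reaction energy in electronic energy between the minima at the two ends of the path at B3LYP/def2-SVP//B3LYP-D3(BJ)/def2-SVP in the gas phase.

B: And the two remaining levels?

A: One of them has a -5.9 kcal/mol reaction energy in electronic energy between the minima at the two ends of the path at M06-2X/def2-TZVP//B3LYP-D3(BJ)/def2-SVP in the gas phase. The other has a -3.2 kcal/mol reaction energy in electronic energy between the minima at the two ends of the path at ωB97M-V/def2-TZVP//B3LYP-D3(BJ)/def2-SVP in the gas phase.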